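Let us put the reactant `O=[C:8]1[CH:7]=[CH:2]O[CH:3]1O` on the board and read what sits where. It is a five-membered ring. C8 is the carbonyl carbon, bonded in the ring to C7 on one side and to C3 on the other. C7 and C2 share the double bond, and C2 also carries the ring oxygen. That same oxygen is bonded to C3, and C3 bears a hydroxyl group as well. Now the product, `O=[C:8]=[CH:7][CH:2]1O[CH:3]1O`. Here C3, C2 and the oxygen make a three-membered ring, and C7 and C8 hang outside it as a cumulated chain, with the carbonyl oxygen still on C8.

Setting the two drawings side by side, we can name the changes. C3-C8 breaks. C3-C2 forms. C8-C7 rises to a double bond, and C2-C7 drops to a single bond. The four reacting carbons, C3, C8, C7 and C2, make a ring of four atoms at the saddle point.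

What would one say from the structures alone? The forecaster pictured C3 held between C8 and C2, partly bonded to both. It reasoned that the two oxygen substituents on C3 could feed lone-pair density into that carbon and so support such a bridged arrangement. The forecaster expected the breaking bond to be stretched and the forming bond to be the slightly longer of the two, since it thought the two carbons already sit close within the ring. The forecaster judged that the breaking of the old bond should be somewhat further advanced than the making of the new one. For the energy, the forecaster argued that contracting the ring would be costly and that the cumulated chain should be worse off than the conjugated enone, so it expected the barrier to follow suit.

Now the geometry at the saddle point, where the calculation gives 1.87 Å for C3-C2 and 2.20 Å for C3-C8 at the transition state. For the forming bond, the forecast of 2.10 Å for C3-C2 came out 0.23 Å too long. For the breaking bond, the forecast of 1.98 Å for C3-C8 came out 0.22 Å too short.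

Distances are one way to look at it; the other is how the electrons are shared. A word on definitions: the bond orders are of Wiberg's kind, in the IAO basis and the charges are IAO charges, at B3LYP-D3(BJ)/def2-SVP on the data set's geometries. The calculation then gives a bond order of 0.49 for C3-C2 at the transition state and a bond order of 0.28 for C3-C8. On how far each has come: C3-C2 has made 51% of its change in bond order, and C3-C8 has made 69% of its change in bond order. On the comparison between these two bonds: the blind forecast that C3-C8 would be further along than C3-C2 at the transition state has the numbers leaning in its favour: they put C3-C8 ahead, though not by enough on every measure for a firm call. What about the two bonds of the chain? There we find a bond order of 1.48 for C8-C7 at the transition state and a bond order of 1.22 for C2-C7. As for which side the saddle point looks like, this is a late transition state.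

Only now do we ask how high it all sits. The convention for that: what follows is electronic energy at B3LYP-D3/TZVP in the gas phase wherever nothing else is named, with each barrier counted from the reactant as the data set optimised it on its own. The energies are the RGD1 data set's own, at B3LYP-D3/TZVP; the set assigned the saddle point to this reaction with a trained classifier and reports no path followed from it at a DFT level; bond orders and charges are ours, at B3LYP-D3(BJ)/def2-SVP on the data set's geometries. For the forward direction the calculation gives an 83.2 kcal/mol barrier in electronic energy at B3LYP-D3/TZVP in the gas phase (above the reactant as the data set optimised it on its own). Held against that number, the blind forecast of 56.0 kcal/mol for the barrier in electronic energy at B3LYP-D3/TZVP in the gas phase (above the reactant as the data set optimised it on its own) came out 27.2 kcal/mol too low. Comparing the two sides, the calculation gives a reaction energy of 29.3 kcal/mol in electronic energy at B3LYP-D3/TZVP in the gas phase (between the molecules of the two sides, each as the data set optimised it on its own). For the way back, from the three-membered ring to the five-membered one, the calculation gives a reverse barrier of 53.9 kcal/mol in electronic energy at B3LYP-D3/TZVP in the gas phase (above the product as the data set optimised it on its own).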